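`c1ccc([N+:1](=[CH2:7])[O-:3])cc1.CO[CH:5]=[CH2:6]>>CO[C@@H:5]1[CH2:7][N:1](c2ccccc2)[O:3][CH2:6]1`

`COC(=O)C[N+:1](=[CH2:7])[O-:3].CO[CH:5]=[CH2:6]>>COC(=O)C[N:1]1[CH2:7][C@@H:5](OC)[CH2:6][O:3]1`

The two reactions shown share their class: either one, taken from left to right as drawn, is a 1,3-dipolar cycloaddition of a nitrone to an alkene.

One change separates the two reactions: the group on N1 is phenyl in the phenyl member and (methoxycarbonyl)methyl in the (methoxycarbonyl)methyl member. On the left-hand side of each stand two molecules. One is the nitrone, where N1 carries a positive charge, has a double bond to C7 and a single bond to O3, and O3 carries a negative charge. The other is the alkene, with its C5-C6 double bond and a methoxy group on C5. On the right-hand side stands one neutral molecule, a ring of five atoms running N1, C7, C5, C6, O3 and back to N1. For both members the drawing reads the same: C7-C5 forms, O3-C6 forms, C7-N1 drops to a single bond, C5-C6 drops to a single bond, and the two formal charges are gone. The changed group sits on N1 on both sides, directly on an atom whose bonds change. In the phenyl member, a ring carbon of the phenyl group is bonded to N1. In the (methoxycarbonyl)methyl member, a methylene is bonded to N1, and the ester group sits on that methylene, one atom further off.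

A difference of 1.0 kcal/mol or less is too close to call; above that, the lower reaction energy is the more negative or less positive one; the same structures, those optimised at B3LYP-D3(BJ)/def2-SVP, are used at both levels; gas phase and electronic energy are common to the four reaction energies; either member's reaction energy is a difference between the separate, relaxed molecules of the two sides: right-hand side less left-hand side.

At M06-2X/def2-TZVP, -32.8 kcal/mol is computed as the reaction energy of the phenyl member, -31.7 kcal/mol as that of the (methoxycarbonyl)methyl member; the two differ by 1.1 kcal/mol, with the phenyl member the lower.

The phenyl member's reaction energy at ωB97M-V/def2-TZVP amounts to -34.1 kcal/mol, the (methoxycarbonyl)methyl member's to -32.9 kcal/mol: a difference of 1.2 kcal/mol, and the phenyl member lies lower.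

The difference, the (methoxycarbonyl)methyl member's reaction energy less the phenyl member's, is what a formal exchange would cost or give: the (methoxycarbonyl)methyl member's reaction forwards together with the phenyl member's backwards.

The step from M06-2X/def2-TZVP to ωB97M-V/def2-TZVP changes the reaction energy of the phenyl member by -1.3 kcal/mol and that of the (methoxycarbonyl)methyl member by -1.2 kcal/mol; the difference reads +1.1 kcal/mol at M06-2X/def2-TZVP and +1.2 kcal/mol at ωB97M-V/def2-TZVP and so changes by 0.1 kcal/mol.

For 534 counted pairs from 643 reactions of the class, a pair's difference changes by a median of 0.3 kcal/mol, against 1.7 kcal/mol for a reaction energy alone, both as sizes; in eight pairs out of ten the change is 0.6 kcal/mol or less; 381 pairs can be ranked at M06-2X/def2-TZVP, and at ωB97M-V/def2-TZVP the ranking is unchanged in 357, reversed in none and lost, as too close, in 24; this pair was itself counted for the class.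

Given a further pair from this class, the difference at ωB97M-V/def2-TZVP can be put equal to the one at M06-2X/def2-TZVP, a rule that is off by 0.6 kcal/mol or less eight times out of ten; the ranking is kept in 357 of 381 ranked pairs; for a single reaction energy the median shift is 1.7 kcal/mol: at least twice a difference's 0.3 kcal/mol; whether either level is right in itself, these counts do not say.

For this pair the rule is off by 0.1 kcal/mol, a miss within the 0.6 kcal/mol that covers eight pairs in ten; the phenyl member stays the lower member, at M06-2X/def2-TZVP and at ωB97M-V/def2-TZVP.

How often such an estimate holds was counted on some computed cases of the class; for further cases it may hold less often.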